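`O=c1o[cH:6][cH:1][cH:8][cH:3]1.C1CC1[CH:7]=[CH2:5]>>O=C1O[C@@H:6]2[CH:1]=[CH:8][C@H:3]1[C@@H:7](C1CC1)[CH2:5]2`

`O=c1o[cH:6][cH:1][cH:8][cH:3]1.c1csc([CH:7]=[CH2:5])n1>>O=C1O[C@@H:6]2[CH:1]=[CH:8][C@H:3]1[C@@H:7](c1nccs1)[CH2:5]2`

The pair shown is made of two reactions of a single class: each time, from left to right as drawn, a Diels-Alder reaction of a 2-pyrone with an alkene.

One thing differs between the two drawings: the group on C7, which is cyclopropyl in the cyclopropyl member and thiazol-2-yl in the thiazol-2-yl member. Left-hand side, each time: two separate molecules, the pyrone and an alkene. The pyrone is the same in both members; its ring carbons are C6, C1, C8 and C3 in that order, with C6 bonded to the ring oxygen and C3 to the carbonyl carbon. In the alkene, C5 is the methylene end and C7 is the carbon bearing the group. Right-hand side, each time: one molecule, a bicyclic lactone. The bond changes are the same for both members. New bonds: C3-C7 and C6-C5. C7-C5 drops to a single bond. C1-C6 and C3-C8 drop to single bonds as well, and C8-C1 rises to a double bond. No bond breaks outright. Place of the group: on the left-hand side it sits on C7 as an alkene carbon; on the right-hand side it sits on C7 as a saturated ring carbon bonded to C3 and C5. Both times, then, it is directly on an atom whose bonds change. Cyclopropyl is a three-membered carbon ring; thiazol-2-yl is a five-membered ring containing sulfur and nitrogen, attached through the carbon between them.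

What is compared throughout is the reaction energy at B3LYP-D3(BJ)/def2-SVP in the gas phase; neither kind of energy has structures of its own: structures and harmonic frequencies are those of B3LYP-D3(BJ)/def2-SVP; for both members the reaction energy is taken between the separate, relaxed molecules of the two sides, right-hand side less left-hand side; reaction energies are ranked with their signs, the more negative being the lower, and not ranked at 1.0 kcal/mol or less apart; each free energy is that of ideal gases at 1 atm and 298.15 K; both reactions join two molecules into one; the entropy lost with the free motion of two molecules enters only the free energy, with a plus sign.

The cyclopropyl member has a reaction energy of -25.6 kcal/mol in electronic energy, the thiazol-2-yl member one of -24.3 kcal/mol; the cyclopropyl member's reaction energy is the lower of the two, by 1.3 kcal/mol.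

The cyclopropyl member's reaction energy in free energy amounts to -7.0 kcal/mol, the thiazol-2-yl member's to -6.3 kcal/mol; the two differ by 0.7 kcal/mol: too close to call.

The difference, the thiazol-2-yl member's reaction energy less the cyclopropyl member's, is itself a reaction energy: that of a formal exchange, the thiazol-2-yl member's reaction run forwards and the cyclopropyl member's run backwards.

Between electronic energy and free energy the shifts in reaction energy are +18.6 kcal/mol for the cyclopropyl member, +18.0 kcal/mol for the thiazol-2-yl member; the difference reads +1.3 kcal/mol in electronic energy and +0.7 kcal/mol in free energy and so changes by 0.6 kcal/mol.

For 168 counted pairs from 123 reactions of the class, a pair's difference changes by a median of 0.3 kcal/mol, against 18.7 kcal/mol for a reaction energy alone, both as sizes; in eight pairs out of ten the change is 0.7 kcal/mol or less; of 118 pairs with a lower member in electronic energy, that member is still the lower in free energy in 105, the other one in none, and the call is too close in 13; this pair was itself counted for the class.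

Looking ahead to the next pair of this class, take the difference as it stands in electronic energy and use that value in free energy: eight pairs out of ten stay within 0.7 kcal/mol; of the 118 ranked pairs the ranking survives in 105; one reaction energy alone shifts by 18.7 kcal/mol in the median, at least double the 0.3 kcal/mol of a difference; the 0.7 kcal/mol reflects how the differences scatter, not how accurate the harmonic treatment is.

For this pair the rule is off by 0.6 kcal/mol, a miss within the 0.7 kcal/mol that covers eight pairs in ten; the cyclopropyl member lies lower in electronic energy, while in free energy no lower member can be named.

How often such an estimate holds was counted on some computed cases of the class; for further cases it may hold less often.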